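`C/[CH:2]=[S+:9]/[O-:4].CO[CH:8]=[CH2:6]`

C2-C6 and O4-C8 are the two new bonds when `C/[CH:2]=[S+:9]/[O-:4]` meets `CO[CH:8]=[CH2:6]`. C2-S9 drops to a single bond, and C6-C8 drops to a single bond. The product is `CO[C@H]1C[C@@H](C)SO1`, with a ring of five atoms.

On this endo path the reacting atoms form a ring of five atoms at the transition state. That one saddle point can be quoted as several numbers. How high is it, in which kind of energy, and counted from where?

Start with the bare electronic energy. Unless something else is named, an energy here is an electronic energy at ωB97M-V/def2-TZVP on geometries from B3LYP-D3(BJ)/def2-SVP in the gas phase, and a barrier is counted from the separated molecules. For this step the calculation gives a 14.5 kcal/mol barrier in electronic energy above the separated molecules at ωB97M-V/def2-TZVP//B3LYP-D3(BJ)/def2-SVP in the gas phase.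

What happens to that figure with zero-point energy included? The saddle point then stands at a 16.0 kcal/mol barrier in electronic energy with zero-point energy above the separated molecules at ωB97M-V/def2-TZVP//B3LYP-D3(BJ)/def2-SVP in the gas phase.

Enthalpy is the next kind of energy to place. Here the same saddle point comes out at a 15.3 kcal/mol barrier in enthalpy above the separated molecules at ωB97M-V/def2-TZVP//B3LYP-D3(BJ)/def2-SVP in the gas phase.

Where does it stand as a free energy? The harmonic treatment yields a 28.4 kcal/mol barrier in free energy (harmonic, 1 atm) above the separated molecules at ωB97M-V/def2-TZVP//B3LYP-D3(BJ)/def2-SVP in the gas phase. With the low modes treated after Grimme, the figure is a 28.6 kcal/mol barrier in free energy (low modes after Grimme, 1 atm) above the separated molecules at ωB97M-V/def2-TZVP//B3LYP-D3(BJ)/def2-SVP in the gas phase.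

What does the standard state change? A standard state is the fixed pressure or concentration at which each species is taken to stand when its free energy is counted. On the molar standard state, the harmonic treatment yields a 26.5 kcal/mol barrier in free energy (harmonic, 1 M) above the separated molecules at ωB97M-V/def2-TZVP//B3LYP-D3(BJ)/def2-SVP in the gas phase. The treatment of low modes after Grimme on that same standard state yields a 26.8 kcal/mol barrier in free energy (low modes after Grimme, 1 M) above the separated molecules at ωB97M-V/def2-TZVP//B3LYP-D3(BJ)/def2-SVP in the gas phase.

Where does the count begin? Up to here it has begun at the separated molecules. The reactant end of the path offers a starting point of its own. Counted from there, the saddle point stands at an 18.0 kcal/mol barrier in electronic energy above the complex of the two partners at ωB97M-V/def2-TZVP//B3LYP-D3(BJ)/def2-SVP in the gas phase. For the molar free energy, the same starting point yields a 21.2 kcal/mol barrier in free energy (harmonic, 1 M) above the complex of the two partners at ωB97M-V/def2-TZVP//B3LYP-D3(BJ)/def2-SVP in the gas phase.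

How far apart do the two zeros lie at the level that made the geometries? Counted from the complex of the two partners the barrier in electronic energy at B3LYP-D3(BJ)/def2-SVP in the gas phase is 6.7 kcal/mol higher than counted from the separated molecules. The depth of the complex is no sharp number here: in a double-zeta basis close partners borrow each other's basis functions, and that lowers both the complex and the transition state by a few kcal/mol against the separated molecules.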